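What sits on the reacting atoms in `COC(=O)[C:3]#[N+:7][S-:8].COC(=O)[C:6](SC)=[CH2:2]>>COC(=O)[C:3]1=[N:7][S:8][CH2:2][C@:6]1(SC)C(=O)OC`? C3 carries an ester group and is bonded to N7, which bears the formal positive charge, and N7 is bonded to S8, which bears the formal negative charge. On the other partner, C6 carries a second ester group and a methylthio group, while C2 is a bare methylene end. The step drawn here, read from left to right, is a 1,3-dipolar cycloaddition of a nitrile sulfide to an alkene. C3-C6 and S8-C2 form, C3-N7 drops to a double bond, and C6-C2 drops to a single bond. The product `COC(=O)C1=NSC[C@]1(SC)C(=O)OC` holds a five-membered ring.

What could be foreseen from these structures alone? The forecaster reasoned that a nitrile sulfide is a fragile dipole that starts high in energy. It reasoned that the ester on C3 should make that carbon electrophilic. The methylthio group should push back against the ester on the alkene, and the partners should then be fairly well matched. A new bond at C6, beside an ester and a methylthio group, should raise the barrier somewhat. The forecaster reasoned that two strong sigma bonds should replace two weaker pi bonds and that the reaction should be strongly downhill.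

What has to be known first is how high the climb is. Energies are given in electronic energy at ωB97M-V/def2-TZVP//B3LYP-D3(BJ)/def2-SVP in the gas phase, unless something else is named, and a barrier is counted from the separated molecules. The calculation gives a barrier of 5.3 kcal/mol in electronic energy above the separated molecules at ωB97M-V/def2-TZVP//B3LYP-D3(BJ)/def2-SVP in the gas phase. The blind forecast of 13.0 kcal/mol for the barrier in electronic energy above the separated molecules at ωB97M-V/def2-TZVP//B3LYP-D3(BJ)/def2-SVP in the gas phase lies 7.7 kcal/mol over the calculated value.

Is a bare electronic number the one to quote? Zero-point energy yields a barrier of 6.0 kcal/mol in electronic energy with zero-point energy above the separated molecules at ωB97M-V/def2-TZVP//B3LYP-D3(BJ)/def2-SVP in the gas phase. Going from electronic energy to electronic energy with zero-point energy at B3LYP-D3(BJ)/def2-SVP in the gas phase moves the barrier, counted from the separated molecules, by 0.7 kcal/mol, which counts as about the same. And enthalpy? That kind of energy brings a barrier of 5.7 kcal/mol in enthalpy above the separated molecules at ωB97M-V/def2-TZVP//B3LYP-D3(BJ)/def2-SVP in the gas phase. Going from electronic energy to enthalpy at B3LYP-D3(BJ)/def2-SVP in the gas phase moves the barrier, counted from the separated molecules, by 0.4 kcal/mol, which counts as about the same.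

What about free energy? Here the saddle point stands at a barrier of 19.6 kcal/mol in free energy (harmonic, 1 atm) above the separated molecules at ωB97M-V/def2-TZVP//B3LYP-D3(BJ)/def2-SVP in the gas phase. Going from electronic energy to free energy (harmonic, 1 atm) at B3LYP-D3(BJ)/def2-SVP in the gas phase raises the barrier, counted from the separated molecules, by 14.3 kcal/mol.

Do the soft vibrations need separate care? The treatment of low modes after Grimme gives each vibration an entropy between that of a harmonic oscillator and that of a free rotor, closer to the rotor the softer the vibration, and leaves zero-point energy and enthalpy harmonic. Applied to this step, it yields a barrier of 20.3 kcal/mol in free energy (low modes after Grimme, 1 atm) above the separated molecules at ωB97M-V/def2-TZVP//B3LYP-D3(BJ)/def2-SVP in the gas phase.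

The standard state remains to be asked about. The harmonic treatment then comes to a barrier of 17.7 kcal/mol in free energy (harmonic, 1 M) above the separated molecules at ωB97M-V/def2-TZVP//B3LYP-D3(BJ)/def2-SVP in the gas phase. The Grimme treatment comes to a barrier of 18.4 kcal/mol in free energy (low modes after Grimme, 1 M) above the separated molecules at ωB97M-V/def2-TZVP//B3LYP-D3(BJ)/def2-SVP in the gas phase.

Where does the step lead? The path shows a reaction energy of -32.4 kcal/mol in electronic energy between the minima at the two ends of the path at B3LYP-D3(BJ)/def2-SVP in the gas phase. It also shows a reaction energy of -44.2 kcal/mol in electronic energy between the minima at the two ends of the path at ωB97M-V/def2-TZVP//B3LYP-D3(BJ)/def2-SVP in the gas phase. The molecules have a reaction energy of -54.6 kcal/mol in electronic energy between the separate, relaxed molecules of the two sides at ωB97M-V/def2-TZVP//B3LYP-D3(BJ)/def2-SVP in the gas phase. The blind forecast of -55.0 kcal/mol for the reaction energy in electronic energy between the separate, relaxed molecules of the two sides at ωB97M-V/def2-TZVP//B3LYP-D3(BJ)/def2-SVP in the gas phase lies 0.4 kcal/mol under the calculated value and counts as a hit.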